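In `[CH2:8]=[O+:5][O-:6].Brc1ccc([CH:9]=[CH2:2])cc1>>Brc1ccc([C@H:9]2[O:6][O:5][CH2:8][CH2:2]2)cc1` the bonds that have to be made are C8-C2 and O6-C9. As drawn, from left to right, this step is a 1,3-dipolar cycloaddition of a carbonyl oxide to an alkene. The left side holds two molecules. In the parent carbonyl oxide, C8 carries two hydrogens and a double bond to O5; O5 bears the formal positive charge, and O6, the terminal oxygen bonded to O5, bears the formal negative charge. The alkene is para-bromostyrene: C9 carries one hydrogen and the bromophenyl ring, with the bromine para to that attachment, and C2 is a methylene end with two hydrogens. The new bond C8-C2 joins the carbon of the carbonyl oxide to that methylene end, and the new bond O6-C9 joins the terminal oxygen to the aryl-bearing carbon. C8-O5 drops to a single bond, and C2-C9 drops to a single bond. The right side is one molecule, a saturated ring of five atoms: three carbons and two adjacent oxygens. Starting at C9, the ring runs through O6, O5, C8 and C2. No formal charge remains on O5 or O6. C9 keeps its hydrogen and bromophenyl ring and is drawn with a defined configuration. The geometries come from B3LYP-D3(BJ)/def2-SVP and stay the same at both levels; by reaction energy is meant the difference between the separate, relaxed molecules of the two sides; the comparison is of electronic energies in the gas phase. The reaction energy of this step is -65.7 kcal/mol at B3LYP-D3(BJ)/def2-SVP, -70.1 kcal/mol at ωB97M-V/def2-TZVP, a shift of -4.4 kcal/mol. Over 241 counted steps of this class, the shift has a median of -4.2 kcal/mol, eight of ten from -5.1 kcal/mol to -3.0 kcal/mol; among those counted, this step lies inside that span. Given a further step of the class, its reaction energy at B3LYP-D3(BJ)/def2-SVP less 4.2 kcal/mol stands for the one at ωB97M-V/def2-TZVP, allowing 1.2 kcal/mol, that span's farthest reach from its median; what the margin covers is the shift's spread among the counted steps, not the error of either level. This step by the rule: -65.7 kcal/mol less 4.2 kcal/mol comes to -69.9 kcal/mol, against -70.1 kcal/mol at ωB97M-V/def2-TZVP, a gap of 0.2 kcal/mol, inside the margin.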